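What happens at the atoms in `C[C:6](C)=[S+:2][O-:5].c1ccc([C:9]#[CH:4])nc1>>C[C:6]1(C)[S:2][O:5][C:9](c2ccccn2)=[CH:4]1`, and how high is the barrier of this step?

Start with the bonds. Two bonds have to be made: C6-C4 forms and O5-C9 forms. No bond breaks outright as drawn. Two of the old bonds lose order instead: C6-S2 drops to a single bond, and C4-C9 drops to a double bond. S2-O5 is drawn single on both sides of the arrow, so the drawing by itself shows no change there.

Now take the partners one at a time. In the left-hand partner, C6 carries two methyl groups and a double bond to S2. S2 bears a formal plus charge and holds O5, which bears a formal minus charge. The atoms C6, S2 and O5 thus form a chain, with a carbon at one end and an oxygen at the other. The right-hand partner is a terminal alkyne: C4 carries the hydrogen, and C9 is bonded to the pyridine ring at the carbon next to the ring nitrogen. The pairing of the ends is C6 with C4 and O5 with C9. The oxygen therefore ends up on the carbon with the pyridine ring, and the carbon with the two methyl groups ends up on the carbon with the hydrogen.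

In the product the chain and the alkyne unit are closed into one ring, which runs C6, S2, O5, C9, C4 and back to C6. C6 now has four single bonds: to the two methyl groups, to S2 and to C4. S2 has two single bonds, to C6 and O5, and both formal charges are gone. C4 and C9 share the double bond of the ring; C4 keeps its hydrogen and C9 keeps the pyridine ring. At the transition state the reacting atoms form a ring of five atoms. The two new bonds belong to this one step. The question now is how high that saddle point stands.

Each number in a solvent rests on single points at the gas-phase geometries, in electronic energy at B3LYP-D3(BJ)/def2-SVP, and is set against the gas phase; the barrier is counted from the complex of the two partners; up to 0.5 kcal/mol counts as about the same.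

For this step the calculation finds a barrier of 21.8 kcal/mol in the gas phase.

In acetonitrile the conductor-like model leaves the barrier unchanged to the tenth of a kcal/mol and SMD lowers it by 0.4 kcal/mol: both count as about the same as in the gas phase.

In toluene the conductor-like model raises the barrier by 0.1 kcal/mol and SMD lowers it by 0.2 kcal/mol: both count as about the same as in the gas phase.

Between the two solvents in the conductor-like model the barrier differs by 0.1 kcal/mol, which counts as about the same.

The charges are IAO charges.

The labelled atoms are C6, the carbon with the two methyl groups, S2 and O5 of the sulfur-oxygen unit, and C4 and C9 of the alkyne; at them C6-C4 and O5-C9 form, C6-S2 drops to a single bond, C4-C9 drops to a double bond, and S2-O5 is drawn single on both sides.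

The labelled atoms bear 0.28 e less charge, whatever its sign, at the transition state than at the reactant end of the path.

In every 100 steps computed alike whose labelled atoms bear over 0.10 e less charge, signs aside, at the transition state, acetonitrile in the conductor-like model lowers the barrier in 31, raises it in 34 and leaves it about the same in 35: this step belongs to the 35 with about the same barrier; in SMD acetonitrile leaves this step's barrier about the same. On the same geometries the more reliable ωB97M-V/def2-TZVP gives this step a gas-phase barrier of 28.9 kcal/mol.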